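In `CC(C)(C)O/[CH:6]=[CH:2]/[CH2:4][O:5][CH:8]=[CH2:1]` the oxygen O5 links a vinyl group, C8 and C1, to an allyl chain of C4, C2 and C6. The end carbon C6 carries a tert-butoxy group, and its double bond to C2 is drawn trans. The product `CC(C)(C)O[C@@H:6]([CH2:1][CH:8]=[O:5])[CH:2]=[CH2:4]` has C6 as a saturated carbon that still bears the tert-butoxy group, next to an aldehyde arm and a vinyl group. To get there, C1-C6 forms and O5-C4 breaks. C8-O5 rises to a double bond and C4-C2 rises to a double bond, while C1-C8 drops to a single bond and C2-C6 drops to a single bond. At the transition state the reacting atoms form a ring of six atoms in a chair shape.

The forecaster reasoned that the oxygen on C6 would steady the positive character growing on the allyl part. It expected this to bring the barrier down a little against a chain without the group. The forecaster thought that the lost conjugation of that oxygen with the double bond, and the added substitution at C6, would take back part of the help. For the reaction energy, the forecaster argued that trading a carbon-oxygen single bond and a carbon-carbon double bond for a carbonyl group should release energy. It expected the release to be trimmed, since the reactant would have a conjugation that the product lacks.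

Before any energy, the convention: what follows is electronic energy at ωB97M-V/def2-TZVP on geometries from B3LYP-D3(BJ)/def2-SVP in the gas phase wherever nothing else is named, with each barrier counted from the reactant at its lowest located minimum. The saddle point stands at a barrier in electronic energy above the reactant at its lowest located minimum at ωB97M-V/def2-TZVP//B3LYP-D3(BJ)/def2-SVP in the gas phase that comes to 32.3 kcal/mol. The blind forecast of 27.0 kcal/mol for the barrier in electronic energy above the reactant at its lowest located minimum at ωB97M-V/def2-TZVP//B3LYP-D3(BJ)/def2-SVP in the gas phase was 5.3 kcal/mol too low. Across the step the calculation finds a reaction energy in electronic energy between the separate, relaxed molecules of the two sides at ωB97M-V/def2-TZVP//B3LYP-D3(BJ)/def2-SVP in the gas phase that comes to -13.3 kcal/mol. On this second quantity, the blind forecast of -16.0 kcal/mol for the reaction energy in electronic energy between the separate, relaxed molecules of the two sides at ωB97M-V/def2-TZVP//B3LYP-D3(BJ)/def2-SVP in the gas phase was 2.7 kcal/mol too low.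

The same saddle point can be quoted in other kinds of energy. With the vibrational ground level included, going from electronic energy to electronic energy with zero-point energy at B3LYP-D3(BJ)/def2-SVP in the gas phase lowers the barrier, counted from the reactant at its lowest located minimum, by 1.5 kcal/mol. Next, going from electronic energy to enthalpy at B3LYP-D3(BJ)/def2-SVP in the gas phase lowers the barrier, counted from the reactant at its lowest located minimum, by 2.0 kcal/mol. For the harmonic free energy, going from electronic energy to free energy (harmonic, 1 atm) at B3LYP-D3(BJ)/def2-SVP in the gas phase moves the barrier, counted from the reactant at its lowest located minimum, by 0.2 kcal/mol, which counts as about the same. With the low modes treated after Grimme, going from electronic energy to free energy (low modes after Grimme, 1 atm) at B3LYP-D3(BJ)/def2-SVP in the gas phase moves the barrier, counted from the reactant at its lowest located minimum, by 0.6 kcal/mol, which counts as about the same. The standard state of a free energy for a dissolved species is a fixed concentration of one mole per litre in place of a fixed gas pressure. In that standard state the optimised structures yield a barrier in free energy (low modes after Grimme, 1 M) above the reactant at its lowest located minimum at ωB97M-V/def2-TZVP//B3LYP-D3(BJ)/def2-SVP in the gas phase that comes to 31.7 kcal/mol.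

Then the level of theory: keeping the structures of the saddle point and of the minima on both sides as B3LYP-D3(BJ)/def2-SVP gave them, the barrier in electronic energy above the reactant at its lowest located minimum in the gas phase is 26.1 kcal/mol at B3LYP-D3(BJ)/def2-SVP, 33.6 kcal/mol at M06-2X/6-31G(d), 28.6 kcal/mol at PBE0-D3(BJ)/def2-TZVP, 32.0 kcal/mol at ωB97X-D/def2-TZVP and 32.3 kcal/mol at ωB97M-V/def2-TZVP. Against the geometry's own level, in electronic energy in the gas phase, the change from B3LYP-D3(BJ)/def2-SVP to PBE0-D3(BJ)/def2-TZVP//B3LYP-D3(BJ)/def2-SVP raises the barrier, counted from the reactant at its lowest located minimum, by 2.5 kcal/mol. Likewise, in electronic energy in the gas phase, the change from B3LYP-D3(BJ)/def2-SVP to ωB97X-D/def2-TZVP//B3LYP-D3(BJ)/def2-SVP raises the barrier, counted from the reactant at its lowest located minimum, by 5.9 kcal/mol. Further, in electronic energy in the gas phase, the change from B3LYP-D3(BJ)/def2-SVP to M06-2X/6-31G(d)//B3LYP-D3(BJ)/def2-SVP raises the barrier, counted from the reactant at its lowest located minimum, by 7.4 kcal/mol.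

The medium remains. Going from the gas phase to the SMD (solvation model based on density) continuum model of toluene at B3LYP-D3(BJ)/def2-SVP, in electronic energy, lowers the barrier, counted from the reactant at its lowest located minimum, by 1.2 kcal/mol. Going from the gas phase to the SMD (solvation model based on density) continuum model of acetonitrile at B3LYP-D3(BJ)/def2-SVP, in electronic energy, lowers the barrier, counted from the reactant at its lowest located minimum, by 2.0 kcal/mol.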